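Bonds to make and break, read by label off this step: `O=[N+]([O-])c1ccc([C:1]#[N+:8][N-:7][CH:5]=[CH2:4])cc1>>O=[N+]([O-])c1ccc([C:1]2=[N:8][N:7]=[CH:5][CH2:4]2)cc1`. The step drawn here, read from left to right, is a 1,5-electrocyclisation of an N-vinyl nitrile imine.

The one bond drawn as new is C1-C4, and no bond is lost outright: every other change on the list lies between atoms that stay bonded. C1-N8 is a triple bond on the left and a double bond on the right. N7-C5 rises to a double bond. C5-C4 drops to a single bond. N7-N8 is drawn single on both sides.

Now the reactant, atom by atom. It is an open chain of five heavy atoms, C1, N8, N7, C5 and C4, attached to a benzene ring through C1. That ring has a nitro group para to C1, and neither the ring nor the nitro group has a bond on the list of changes. C1 carries no hydrogen; its two neighbours are the aryl ring and N8. N8 has a formal plus charge and N7 a formal minus charge, and neither nitrogen bears a hydrogen. The vinyl group is attached to N7 through C5, which bears one hydrogen. C4 is the methylene end of that group, with two hydrogens, and it is double-bonded to C5. The nitro group has its own pair of formal charges, on nitrogen and on one oxygen.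

The product, `O=[N+]([O-])c1ccc([C:1]2=[N:8][N:7]=[CH:5][CH2:4]2)cc1`, has a new five-membered ring, closed by C1-C4, and it has no formal charges at N7 and N8. C1 now bears the aryl ring, a double bond to N8 and the new bond to C4. C4 is a ring methylene between C1 and C5, and C5 bears its one hydrogen and a double bond to N7.

B3LYP-D3(BJ)/def2-SVP for energies, geometries and harmonic frequencies alike, an ideal gas at 298.15 K and 1 atm; in this class one molecule passes through the saddle point, and barriers count from the reactant at its lowest located minimum. From electronic to Gibbs free energy a barrier adds three changes: zero-point energy, thermal enthalpy, and entropy times minus the temperature. This reaction's barrier: 18.7 kcal/mol in electronic energy, 19.4 kcal/mol in free energy; the correction is +0.7 kcal/mol. The entropy term alone comes to +2.1 kcal/mol: a single molecule keeps its translation and nearly all its rotation on the way to the saddle point. In the 99 reactions counted for this class the median correction is +0.7 kcal/mol, four in five from -0.1 kcal/mol to +1.2 kcal/mol; here it lies inside that range. Among these reactions a correction of +0.7 kcal/mol brought the electronic barrier to the one in free energy, within a margin of 0.8 kcal/mol, in at least four cases in five. 18.7 kcal/mol plus 0.7 kcal/mol makes 19.4 kcal/mol; computed: 19.4 kcal/mol; the gap, 0.0 kcal/mol, lies inside the margin.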